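Student: How do I get from these two drawn molecules to a barrier and a reaction energy?

Here is the problem as it is set. The reaction is `N[CH2:4][CH:8](O)[OH:3].C[C:9]#[CH:7]>>O[CH:8]=[O:3].C[C:9](=[CH2:7])[CH2:4]N`. What barrier and what reaction energy belong to this step, in the following convention? The RGD1 data set reports no path followed from this saddle point at a DFT level; it assigned the saddle point to this reaction with a trained classifier. The saddle point and the energies are the set's: electronic energies at B3LYP-D3/TZVP in the gas phase, each side as the set optimised it, each molecule on its own. Ours, at B3LYP-D3(BJ)/def2-SVP on the set's geometries, are the bond orders (Wiberg, IAO basis) and the IAO charges.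

Begin with what the drawing shows. The reactants are `N[CH2:4][CH:8](O)[OH:3]` and `[CH:7]#[C:9]C`, the products `[O:3]=[CH:8]O` and `[CH2:7]=[C:9](C)[CH2:4]N`. C7-H3 forms and C4-C9 forms, while H3-O3 breaks and C4-C8 breaks. C8-O3 rises to a double bond, and C9-C7 drops to a double bond. The reacting atoms H3, O3, C8, C4, C9 and C7 form a ring of six atoms at the transition state.

Now the height of the barrier, judged from the structures alone. The forecaster reasoned that a saturated carbon handed from one carbon to another should be costly. It reasoned that a plain alkyne would accept the group poorly and would have to bend. The forecaster thought that the second hydroxyl group on C8 and the amino group on C4 should give some relief. For the geometry it expected the breaking carbon-carbon bond to be clearly stretched. The forecaster pictured H3 roughly between its two partners or somewhat beyond.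

The computed result for the climb is a barrier above the separate reactants that comes to 71.3 kcal/mol. On that height, the blind forecast of 55.0 kcal/mol for the barrier came out 16.3 kcal/mol too low. Between the two sides the calculation gives a reaction energy of -31.2 kcal/mol. The way back has a 102.5 kcal/mol reverse barrier above the separate products.

How do the four bonds stand at the saddle point? The optimised structure has lengths of 1.25 Å for C7-H3 and 2.57 Å for C4-C9 and 1.36 Å for H3-O3 and 2.10 Å for C4-C8 at the transition state. For the hydrogen's new bond, the forecast of 1.35 Å for C7-H3 came out 0.10 Å too long, which counts as a hit. The forecast of 2.00 Å for C4-C8 came out 0.10 Å too short, which counts as a hit. As to the shares of change, C4-C8 has made 48% of its change in bond order, and C4-C9 has made 24% of its change in bond order.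

In short: a barrier of 71.3 kcal/mol above the separate reactants at B3LYP-D3/TZVP; a reaction energy of -31.2 kcal/mol at B3LYP-D3/TZVP.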